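We begin with what both sides of the step share: the ligand on copper, and the fused ring system with its acetal, its phenyl group and its methoxy groups, which we leave alone from here on. Let us put the whole step on the board: `[CuH:3]<-1<-2(<-[CH2:2]=[CH:4]1C[C@H]1[C@H](OC)[C@H]([C@@H]3O[C@H](c4ccccc4)OC[C@H]3O1)OC)<-[P](C)(CCC[P]2(C)C)C>>[Cu:3]<-1(<-[P](CCC[P]1(C)C)(C)C)[CH2:2][CH2:4]C[C@@H]1O[C@@H]2CO[C@H](O[C@H]2[C@@H]([C@H]1OC)OC)c1ccccc1`. At the start Cu3 carries bis(dimethylphosphino)propane. Beside that ligand, Cu3 carries H3 and the alkene C2-C4, held side-on. C2 is the terminal methylene of that alkene, and C4 is the carbon joined through a methylene link to the ring system. What happens here is the shift of a hydride from copper to the inner carbon of a bound alkene. By the drawing, C4-H3 forms while Cu3-H3 and Cu3-C4 break. C2 stays on Cu3 across the step, and at the finish it is the only carbon there, while C4 carries the former H3.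

Now we write down what the board leaves open. Which way round does the alkene take the hydrogen? The direction of addition was set by the drawing and not chosen by the calculation, and the direction that puts Cu3 on C4 is not told here. Does anything else in the molecule get a turn at this copper hydride? No other reactive group of the molecule was tried. Which electronic state are we working on? All three points were calculated with paired spins, as a singlet. Both energies and geometries come from the neural network potential OrbMol v2; the potential was trained to reproduce ωB97M-V/def2-TZVPD, and geometries and energies carry a correction from a small network, which learned at that level from related steps but from none that leave copper on the end carbon.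

Let us put up the lengths at the outset and at the top, starting with the moving hydrogen and then the alkene. What happens to the contacts at copper on the way up? Cu3-H3 runs from 1.59 Å at the outset to 1.62 Å at the top, and Cu3-C4 is 2.22 Å at the outset and 2.13 Å at the top. What happens at C4? C4-H3 is 1.65 Å at the top, and C4-C2 is 1.36 Å at the outset and 1.42 Å at the top. What about the finish? Bond lengths at the end are left out, as too few were checked.

Then we turn the board to energies. What does the climb cost? The measure is gas-phase electronic energy, from the starting minimum. We reach a saddle point 10.6 kcal/mol above the start. A single initial conformer underlies the barrier. Where does the step land? The step ends 19.6 kcal/mol below its start, and from the finish the board carries 30.2 kcal/mol for the reverse step. Zero-point energy is missing from the electronic energies, and a hydrogen moves in this step. The remaining steps of the cycle were not calculated.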